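`[Pd:6]<-1(<-[CH:1](=[CH2:2]1)C(OC)=O)([Br:3])([c:5]1cc(F)c(cc1)COCc1ccc([N+]([O-])=O)cc1)<-[C:4]1N(C(C)C)C=CN1C(C)C`

I begin with the groups next to Pd6. An aryl ring sits on it through C5, and an alkene, C1 and C2, holds on side-on, with a methyl ester on C1 and a bare methylene at C2. Across the aryl ring from C5 I find a methylene, then an oxygen, then a second methylene on a nitrophenyl ring. A fluorine sits on the ring carbon beside that ether arm. I write the step down. `[Pd:6]<-1(<-[CH:1](=[CH2:2]1)C(OC)=O)([Br:3])([c:5]1cc(F)c(cc1)COCc1ccc([N+]([O-])=O)cc1)<-[C:4]1N(C(C)C)C=CN1C(C)C>>[Pd:6]1<-2([Br:3])(<-[C:4]3N(C=CN3C(C)C)C(C)C)<-[cH]3cc(c(c[c:5]23[CH2:2][C@H:1]1C(OC)=O)F)COCc1ccc(cc1)[N+]([O-])=O`. In the starting complex Pd6 carries a diisopropyl imidazolylidene carbene and bromide. The carbene carbon is C4, between the ring nitrogens. Both geometries and energies were computed with a neural network potential named OrbMol v2. In the end drawing, C1 carries Pd6 and the ester, and C2 is a methylene between C1 and C5. As drawn, C5-C2 forms, Pd6-C2 breaks and Pd6-C5 loosens. As drawn, the step is an insertion of an alkene into a bond between palladium and an aryl carbon.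

Some things stay open for me. What lies opposite what on the metal? On Pd6, C5 lies opposite Br3 at the start and C1 opposite C4 at the end, and no rearranged form was calculated. Does the alkene have to turn first? At the start the alkene already lies near the plane of the other ligands, and the cost of turning it from an upright form is not counted. Where does the aryl ring go? The ring that moved stays on Pd6 at the end, side-on through C5 and its neighbour.

Now I walk through the shape, point by point. How far apart are C5 and C2 along the way? At the top of the barrier C5-C2 comes to 1.97 Å; it is 2.74 Å in the starting form and 1.52 Å in the final form. I turn to the metal and its carbons. Pd6-C5 passes from 2.02 Å in the starting form to 2.10 Å at the top of the barrier. Pd6-C2 runs from 2.31 Å in the starting form to 2.29 Å at the top of the barrier and to 2.73 Å in the final form. Then I check the former alkene. C1-C2 runs from 1.36 Å in the starting form to 1.42 Å at the top of the barrier and to 1.53 Å in the final form. Pd6-C1 is 2.11 Å at the top of the barrier and 2.08 Å in the final form. The other ligands get a line too. Pd6-Br3 goes from 2.53 Å through 2.46 Å at the top of the barrier to 2.44 Å. Pd6-C4 comes to 2.04 Å at the top of the barrier, against 1.99 Å in the starting form and 2.09 Å in the final form.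

What does the passage cost, and where does it end? I turn to the energies. OrbMol v2 was fitted to ωB97M-V/def2-TZVPD, and a small network trained at this level on like steps corrected the electronic energies. I set my scale. Gas-phase electronic energy is meant, counted from the starting minimum, unless noted. The path passes through a saddle point 13.5 kcal/mol above the start in electronic energy. One initial conformer underlies the barrier. I also write down 14.5 kcal/mol as the free energy of activation at 298 K and one atmosphere (Grimme's treatment of low modes). The thermal terms stem from the uncorrected potential. The end lies 12.3 kcal/mol below the start in electronic energy. In free energy at 298 K the end lies at -10.4 kcal/mol against the start. I finish with an activation barrier of 25.8 kcal/mol in electronic energy for the way back.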